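At the reactant end of the path, two molecules stand side by side, each with all its drawn bonds intact: `O=C1CCC[CH:2]=[C:4]1F.FC(F)(F)[C:6](=[O:5])[O:1][OH:9]>>O=C1CCC[C@@H:2]2[C@@:4]1(F)[O:9]2.FC(F)(F)[C:6]([OH:5])=[O:1]`. The first molecule is a six-membered ring with a ketone group. In it, C4 is bonded to the carbonyl carbon and carries a fluorine atom, C2 carries a hydrogen atom, and a double bond joins C2 to C4. In the second molecule, C6 bears a trifluoromethyl group, is double-bonded to O5 and single-bonded to O1. O1 is joined to O9, and O9 holds H9. As drawn, from left to right, this step is an epoxidation of an alkene by a peracid (the Prilezhaev reaction).

Now compare the two sides of the arrow. O9 parts from O1 and from H9 and ends up bonded to both C2 and C4, so C2-C4 drops to a single bond. H9 moves over to O5: O9-H9 breaks and H9-O5 forms. O9-O1 breaks as well, O1-C6 rises to a double bond, and C6-O5 drops to a single bond. That makes three bonds that form and two that break.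

Following the path means watching O9 and the atoms around it. Here the level is B3LYP-D3(BJ)/def2-SVP in the gas phase, energies are told in electronic energy and a barrier is measured from the complex of the two partners, save where something else is named. Bond orders are Wiberg bond orders in the IAO basis. At O9, with its bonds to C2, C4, O1 and H9, the point at 24% of the stretch of the path in which the bonds change has an electronic energy at B3LYP-D3(BJ)/def2-SVP in the gas phase of 22.2 kcal/mol above the complex of the two partners, with 2.13 Å for C2-O9 (bond order 0.21), 2.30 Å for C4-O9 (0.14), 1.73 Å for H9-O5 (0.11), 1.00 Å for O9-H9 (0.75), 1.71 Å for O9-O1 (0.66).

Where does the transition state lie? The transition state lies at 34% of the stretch of the path in which the bonds change.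

How high is the climb to it? It comes out as a 23.2 kcal/mol barrier at B3LYP-D3(BJ)/def2-SVP in the gas phase, in electronic energy, above the complex of the two partners. Beside it stands a 31.0 kcal/mol barrier at ωB97M-V/def2-TZVP//B3LYP-D3(BJ)/def2-SVP in the gas phase, in electronic energy, above the complex of the two partners.

Is this transition state early or late? Early or late is judged here by the bond orders: on average the several forming and breaking bonds have come 25% of their way at the transition state (early under 40%, late over 60%), which makes it early; the place on the way, in per cent of the stretch, is a second measure.

The path has a single stage. Do the bonds change together or one after the other? Along the path C4-O9 lags behind O9-O1, and along the path H9-O5 lags behind C2-O9. For the hydrogen atom, along the path H9-O5 and O9-H9 change together.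

Now look at H9 and its two oxygen neighbours, O9 and O5: the point at 100% of the stretch of the path in which the bonds change has an electronic energy at B3LYP-D3(BJ)/def2-SVP in the gas phase of 25.5 kcal/mol below the complex of the two partners, with 1.44 Å for C2-O9 (bond order 0.91), 1.67 Å for C4-O9 (0.75), 1.01 Å for H9-O5 (0.70), 1.65 Å for O9-H9 (0.14), 2.36 Å for O9-O1 (0.02). At 100% of that stretch the path is not yet at its end: the energy there lies 25.0 kcal/mol above the minimum at the product end of the path. For the whole path, the calculation gives a -50.5 kcal/mol reaction energy at B3LYP-D3(BJ)/def2-SVP in the gas phase, in electronic energy, between the minima at the two ends of the path.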